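`Br[c:7]1[cH:4][cH:5]o[cH:2]1.C/[CH:8]=[CH:9]/[N+](=O)[O-]`

In both reactions the ring `Br[c:7]1[cH:4][cH:5]o[cH:2]1` is the same, with bromine on C7, and the alkene partner carries a methyl group on C8. In both, C5 of the ring bonds to C9 and C2 bonds to C8. C5-C9 and C2-C8 form in the same step, and the reacting atoms make a ring of six atoms with an exo shape. C9-C8, C2-C7 and C4-C5 drop to single bonds, and C4-C7 rises to a double bond. The ring oxygen ends up as a bridge between C2 and C5.

One thing differs: the group on C9. The alkene is `C/[CH:8]=[CH:9]/[N+](=O)[O-]` in the nitro member and `C/[CH:8]=[CH:9]/C=O` in the formyl member. The group stands directly on a reacting atom, C9, which takes on a new bond. What does this swap do to the barrier? And what does it do to each of the two new bonds at the transition state?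

Take the barrier. Barriers are counted from the separated molecules; unless something else is named they are given in electronic energy, in the gas phase, at ωB97M-V/def2-TZVP//B3LYP-D3(BJ)/def2-SVP. In the calculation, from the nitro member to the formyl member the barrier in electronic energy above the separated molecules at ωB97M-V/def2-TZVP//B3LYP-D3(BJ)/def2-SVP in the gas phase goes up by 1.9 kcal/mol, from 19.1 kcal/mol to 21.0 kcal/mol.

What do the two transition states look like? Charges are IAO charges and bond orders are Wiberg bond orders in the IAO basis, at B3LYP-D3(BJ)/def2-SVP. The group stands on C9. The next bond to ask about is C5-C9. C5-C9 at the transition state of the nitro member, 2.26 Å, is shorter than that bond at the transition state of the formyl member, 2.40 Å.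

What of the other new bond, the one at the methyl-bearing carbon? C2-C8 at the transition state of the nitro member, 1.99 Å, is longer than that bond at the transition state of the formyl member, 1.93 Å.

Which of the two bonds has come further within each member? At the transition state of the nitro member, C5-C9 is less advanced than C2-C8. And at the transition state of the formyl member, C5-C9 is less advanced than C2-C8.

Where along the path do the saddle points sit? The transition state is central in both members.

What charge does the carbon bearing the group carry at the saddle point? The charge on C9 at the transition state of the nitro member, -0.15 e, is more positive than that at the transition state of the formyl member, -0.23 e. The ring carbons C5 and C2 are the partners in the new bonds, and for them the two members are about the same in the charge on C5 and the charge on C2, all at the transition state.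

Where does the step end? In the calculation, the reaction energy in electronic energy between the separate, relaxed molecules of the two sides at ωB97M-V/def2-TZVP//B3LYP-D3(BJ)/def2-SVP in the gas phase for the nitro member, -16.2 kcal/mol, is lower than that for the formyl member, -12.6 kcal/mol.

Does the C2-C8 distance at the transition state go along with the barrier in this pair?

In this pair the lower barrier in electronic energy above the separated molecules at ωB97M-V/def2-TZVP//B3LYP-D3(BJ)/def2-SVP in the gas phase goes with the longer C2-C8 distance at the transition state.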